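The question is how high the barrier of the step `C1C[N+:1]([O-:5])=[CH:4]C1.C[C:6]#[C:7]C1OCCO1>>C[C:6]1=[C:7](C2OCCO2)[C@@H:4]2CCC[N:1]2[O:5]1` stands, how long the two forming bonds are at the transition state and where that transition state lies along the path.

The forecaster had the structures before it, along with the bonds that change, the level and the medium; no number of the calculation reached it. The step drawn here, read from left to right, is a 1,3-dipolar cycloaddition of a nitrone to an alkyne. Partner A is `[O-:5][N+:1]1=[CH:4]CCC1`, which bears N1, C4 and O5, and partner B is `C[C:6]#[C:7]C1OCCO1`, which bears C6 and C7.

The drawings can be read directly. Partner A is a ring of five atoms that holds one nitrogen. In that ring N1 bears a formal plus charge and is double-bonded to C4, and O5 sits on N1 with a formal minus charge. In partner B a triple bond joins C6 and C7. C6 bears a methyl group, and C7 bears a ring of five atoms with two oxygens in it. As drawn, two bonds form: C4-C7 and O5-C6. C4-N1 drops to a single bond. C7-C6, a triple bond in partner B, stands as a double bond in the product. In the product a new ring of five atoms is fused to the ring of partner A.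

The forecaster mistook the nitrone carbon C4 for the more nucleophilic end of partner A, which in a nitrone is the oxygen. It reasoned, probably mistakenly, that C7 should be the more electrophilic end of partner B, since the ring oxygens would withdraw by induction; that end is more likely C6. It also expected the methyl group on C6 to donate. From this the forecaster concluded that C4-C7 should be the more advanced of the two forming bonds and that O5-C6 should be somewhat longer. It expected a mild difference between the two, with both bonds still long compared with the product. The forecaster thought that partner B would be the harder part of the barrier, since a linear alkyne would have to bend considerably. The forecaster pictured an early transition state, since it expected a quite exergonic step, long forming bonds and an alkyne that was only partly bent.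

Now to the answer, beginning with the convention for energies: energies are given in free energy (low modes after Grimme, 1 atm) at M06-2X/def2-TZVP//B3LYP-D3(BJ)/def2-SVP in the gas phase and a barrier is counted from the complex of the two partners, unless something else is named. Here the calculation finds a barrier that comes to 20.4 kcal/mol in free energy (low modes after Grimme, 1 atm) above the complex of the two partners at M06-2X/def2-TZVP//B3LYP-D3(BJ)/def2-SVP in the gas phase. The blind forecast of 22.0 kcal/mol for the barrier in free energy (low modes after Grimme, 1 atm) above the complex of the two partners at M06-2X/def2-TZVP//B3LYP-D3(BJ)/def2-SVP in the gas phase proved 1.6 kcal/mol too high, which counts as a hit. The whole step comes with a reaction energy that comes to -37.3 kcal/mol in free energy (low modes after Grimme, 1 atm) between the minima at the two ends of the path at M06-2X/def2-TZVP//B3LYP-D3(BJ)/def2-SVP in the gas phase. The path has a single stage.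

At the transition state the reacting atoms form a ring of five atoms. The optimised structure there has C4-C7 measuring 2.20 Å at the transition state. The forecast of 2.20 Å for C4-C7 proved exactly right, which counts as a hit. The carbon-oxygen bond stands in the same structure with O5-C6 measuring 2.10 Å. The forecast of 2.32 Å for O5-C6 proved 0.22 Å too long. In the product the two new bonds appear as C4-C7 measuring 1.51 Å at the product end of the path and O5-C6 measuring 1.36 Å.

The frontier orbitals of the two partners come into the answer as well. The calculation places the HOMO of partner A at -5.8 eV at B3LYP-D3(BJ)/def2-SVP and the LUMO of partner A at -0.4 eV at B3LYP-D3(BJ)/def2-SVP. For the other molecule it places the HOMO of partner B at -6.9 eV at B3LYP-D3(BJ)/def2-SVP and the LUMO of partner B at 0.8 eV at B3LYP-D3(BJ)/def2-SVP. Across the pair, the gap from the HOMO of partner A to the LUMO of partner B at B3LYP-D3(BJ)/def2-SVP, 6.6 eV, and the gap from the HOMO of partner B to the LUMO of partner A at B3LYP-D3(BJ)/def2-SVP, 6.5 eV, are about the same.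

The remaining part of the answer rests on electron counts between atoms, and for these by bond order is meant the Wiberg bond order in the IAO basis, by charge the IAO charge, at B3LYP-D3(BJ)/def2-SVP. Between the two molecules, partner A has given up 0.05 e of charge at the transition state, and partner B has taken up 0.05 e of charge at the transition state. For the two new bonds, the bond order of C4-C7 at the transition state, 0.33, and that of O5-C6, 0.31, are about the same. The bonds already present in the partners stand at a C4-N1 bond order of 1.36 at the transition state, a C7-C6 bond order of 2.40 and an O5-N1 bond order of 1.23. C4-C7 stands at 33% of its change in bond order, and O5-C6 stands at 29% of its change in bond order. The two forming bonds have made 31% of their change in bond order on average. At the transition state, C4-C7 and O5-C6 are about equally far along. On the position of the saddle point along the path, the blind forecast that the transition state would be early holds: the transition state is early.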